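`C[C:2](C)([C:7]#N)[C:6](=O)[NH:3]O`

Start with four bonds, named by their atoms: N3-C7, C2-C7, N3-C6 and C2-C6. Here is the step that involves them: `C[C:2](C)([C:7]#N)[C:6](=O)[NH:3]O>>C[C:2](C)=[C:6]=O.N#[C:7][NH:3]O`. In this step, as in every member of its class, a carbon-nitrogen bond forms, a carbon-carbon bond breaks, a carbon-nitrogen bond breaks and a carbon-carbon single bond becomes a double bond; the members are steps that start from one molecule, all from two public data sets and recomputed here. The class takes in which changing bonds share an atom and leaves out all else in a structure; in size the members go up to 10 non-hydrogen atoms.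

What is the reactant, `C[C:2](C)([C:7]#N)[C:6](=O)[NH:3]O`? It is a hydroxamic acid: the carbonyl carbon C6 is joined to N3, and N3 carries one hydrogen and a hydroxyl group. What sits on C2? You find two methyl groups, the carbonyl carbon C6 and the cyano group, attached through its carbon C7. C2 is a quaternary carbon and bears no hydrogen. As drawn, N3 and C7 stand at the two ends of the chain N3, C6, C2, C7. Which bond has to be made? N3-C7 forms, between those two ends, and at the saddle point the reacting atoms form a ring of four atoms. Which bonds are lost? C2-C7 breaks and N3-C6 breaks, while C2-C6 rises to a double bond. What do you hold at the end? You have two molecules from one: dimethylketene, `C[C:2](C)=[C:6]=O`, with its new C2-C6 double bond, and a hydroxy cyanamide, `N#[C:7][NH:3]O`, whose N3 now bears the cyano group.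

Gas phase, electronic energies, barriers from the minimum at the reactant end of the path; the geometries come from B3LYP-D3(BJ)/def2-SVP. +2.0 kcal/mol: by so much this step's barrier moves from B3LYP-D3(BJ)/def2-SVP, 83.1 kcal/mol, to ωB97M-V/def2-TZVP, 85.1 kcal/mol. Of its class 419 steps are computed alike: for them that move has a median of +3.8 kcal/mol, and eight of ten lie between +0.7 kcal/mol and +7.7 kcal/mol: this step lies inside that span. Here the allowance outweighs the class's median move, +3.8 kcal/mol; for a next step of this class computed alike, add the class's median to its barrier at B3LYP-D3(BJ)/def2-SVP and allow 3.9 kcal/mol either way for the barrier at ωB97M-V/def2-TZVP: the sum lay that near in eight of ten or more of the steps counted. Taken as it is, this step's barrier at B3LYP-D3(BJ)/def2-SVP misses the one at ωB97M-V/def2-TZVP by 2.0 kcal/mol; with the median added the sum reads 86.9 kcal/mol and misses by 1.8 kcal/mol: within the allowance. This step is itself among the 419 steps counted.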